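How high is the barrier when these ring systems turn past each other? Start with the drawing: `[c:3]1(-[n:6]2[c:4]3[cH:7]cccc3n[n:5]2)[cH:1]c(OC)c(c[c:9]1[Br:8])OC`, a benzotriazole bound through N6 to a dimethoxy benzene ring, with the methoxy groups on neighbouring carbons at the far side of that ring from C3. Within the triazole ring, N6 is bonded to C4 and N5, and H7 sits on the benzo carbon bonded to C4. The moving part is N6-C3. The motion is a rotation about the bond linking two aromatic rings, by way of the flat form. Of the four atoms beside the axis, C9 bears a bromine, C1 bears a hydrogen, C4 belongs to a fused ring and N5 is bare. In the flat form C4 lines up with C1, and N5 with C9. The source of the structures and energies is the neural network potential OrbMol v2. Before any numbers, here is the blind forecast.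

The forecaster began with the two contacts in the flat form, taking H7 against H1 as a moderate hydrogen-to-hydrogen clash. N5 faced Br8, and that contact looked milder for the small size of N5, though its lone pair meeting the electron-rich belt of the bromine added electrostatic repulsion to the crowding. It reasoned that the triazole ring splayed its substituent angles outward, easing both contacts compared with a true biaryl, and that angles could open further, with C3-N6 stretching a little and Br8 bending away. Conjugation between the rings seemed worth little, as the lone pair of the nitrogen was already committed to the triazole, and the unsubstituted parent was judged to twist only modestly. With bromine present, it placed the minimum well out of plane, yet short of perpendicular, as some overlap survived. It then judged the barrier through this favourable form, with bromine passing the nitrogen and not H7, to sit a little below that of an ortho-bromo biphenyl.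

Over to the calculation, geometry first. At the start the twist about N6-C3 is about 65°, at the saddle point 0°, at the end about 65°. The guess for the twist at the start, 60°, lay about 5° too narrow. At the transition state the dihedral angle C4-N6-C3-C9 comes to 180°. Now the two contacts on the way through. Where C4 passes C1, H7···H1 closes to 1.74 Å in the transition state. At the transition state, where N5 meets C9, N5···Br8 is down to 2.94 Å. Then the bond and the angle beside it. At the start N6-C3 is 1.42 Å, at the transition state 1.43 Å, at the end 1.42 Å. The angle N5-N6-C3 reads 119° at the saddle point, against 120° at the start and 121° at the end.

Now the energies, which answer the opening question. Barriers start from the starting form, in gas-phase electronic energy. The path tops out at a saddle point 11.6 kcal/mol above the start. The path was followed from a single starting conformer. The end lies at 0.0 kcal/mol against the start, which counts as level. The potential aims to copy ωB97M-V with def2-TZVPD. Score for the forecast: on the barrier the forecaster said 5.0 kcal/mol, which is 6.6 kcal/mol too low. One last note for the file. Only this passage was computed, not the one that brings C4 past C9.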